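I start with the ring of reacting atoms at the saddle point of `CO[c:6]1o[cH:1][cH:9][cH:8]1.c1coc(C[CH:4]=[O:2])c1>>CO[C@@:6]12O[C@@H:1]([CH:9]=[CH:8]1)[C@H:4](Cc1ccco1)[O:2]2`: six atoms, C1, C9, C8, C6, O2 and C4. The shape there is exo. Now the partners. The left one is a five-membered ring with one oxygen. C6 carries the methoxy group, and C1 is the other carbon beside the ring oxygen. The right one is an aldehyde: C4 is its carbon, O2 its oxygen. A methylene joins C4 to a second five-membered ring, and that ring stays as drawn.

Two bonds form: C1-C4 and C6-O2. C9-C8 rises to a double bond. C1-C9 drops to a single bond. C8-C6 drops to a single bond. C4-O2 drops to a single bond. In the product C6 bears three oxygens, and the old ring oxygen still links C1 and C6.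

As drawn, from left to right, this step is a hetero-Diels-Alder reaction of a diene with a heterodienophile.

The saddle point and the minima on both sides were optimised at B3LYP-D3(BJ)/def2-SVP. Every other level here is a single point on those geometries. That leaves me three questions. How high is the barrier? Where does the product side lie? How far do these numbers differ from level to level?

Unless something else is named, an energy here is an electronic energy at B3LYP-D3(BJ)/def2-SVP in the gas phase and a barrier is counted from the separated molecules.

I begin where the geometries were found. The saddle point stands at an 11.0 kcal/mol barrier above the separated molecules, in electronic energy at B3LYP-D3(BJ)/def2-SVP in the gas phase. The two sides are separated by a reaction energy of -3.8 kcal/mol between the separate, relaxed molecules of the two sides, in electronic energy at B3LYP-D3(BJ)/def2-SVP in the gas phase.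

Now I change the basis set alone. The calculation has a 14.6 kcal/mol barrier above the separated molecules, in electronic energy at B3LYP-D3(BJ)/def2-TZVP//B3LYP-D3(BJ)/def2-SVP in the gas phase. Between the two sides lies a reaction energy of 0.9 kcal/mol between the separate, relaxed molecules of the two sides, in electronic energy at B3LYP-D3(BJ)/def2-TZVP//B3LYP-D3(BJ)/def2-SVP in the gas phase. Set against B3LYP-D3(BJ)/def2-SVP, B3LYP-D3(BJ)/def2-TZVP//B3LYP-D3(BJ)/def2-SVP raises the barrier, counted from the separated molecules, by 3.6 kcal/mol; both barriers are in electronic energy in the gas phase.

I keep that basis set and change the functional. Next comes a 10.7 kcal/mol barrier above the separated molecules, in electronic energy at PBE0-D3(BJ)/def2-TZVP//B3LYP-D3(BJ)/def2-SVP in the gas phase. For the two sides I have a reaction energy of -8.0 kcal/mol between the separate, relaxed molecules of the two sides, in electronic energy at PBE0-D3(BJ)/def2-TZVP//B3LYP-D3(BJ)/def2-SVP in the gas phase. Set against B3LYP-D3(BJ)/def2-SVP, PBE0-D3(BJ)/def2-TZVP//B3LYP-D3(BJ)/def2-SVP moves the barrier, counted from the separated molecules, by 0.3 kcal/mol: the two values count as about the same; both barriers are in electronic energy in the gas phase.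

One more functional on that basis set. Here I find a 13.3 kcal/mol barrier above the separated molecules, in electronic energy at ωB97M-V/def2-TZVP//B3LYP-D3(BJ)/def2-SVP in the gas phase. The two sides stand at a reaction energy of -8.5 kcal/mol between the separate, relaxed molecules of the two sides, in electronic energy at ωB97M-V/def2-TZVP//B3LYP-D3(BJ)/def2-SVP in the gas phase. Set against B3LYP-D3(BJ)/def2-SVP, ωB97M-V/def2-TZVP//B3LYP-D3(BJ)/def2-SVP raises the barrier, counted from the separated molecules, by 2.3 kcal/mol; both barriers are in electronic energy in the gas phase.

Back to the basis set of the geometries, with another functional. This gives a 12.8 kcal/mol barrier above the separated molecules, in electronic energy at ωB97X-D/def2-SVP//B3LYP-D3(BJ)/def2-SVP in the gas phase. The two sides come with a reaction energy of -7.8 kcal/mol between the separate, relaxed molecules of the two sides, in electronic energy at ωB97X-D/def2-SVP//B3LYP-D3(BJ)/def2-SVP in the gas phase. Set against B3LYP-D3(BJ)/def2-SVP, ωB97X-D/def2-SVP//B3LYP-D3(BJ)/def2-SVP raises the barrier, counted from the separated molecules, by 1.8 kcal/mol; both barriers are in electronic energy in the gas phase.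

One level remains, and it differs in both functional and basis set. The saddle point now stands at an 11.3 kcal/mol barrier above the separated molecules, in electronic energy at M06-2X/6-31G(d)//B3LYP-D3(BJ)/def2-SVP in the gas phase. The two sides carry a reaction energy of -11.6 kcal/mol between the separate, relaxed molecules of the two sides, in electronic energy at M06-2X/6-31G(d)//B3LYP-D3(BJ)/def2-SVP in the gas phase. Set against B3LYP-D3(BJ)/def2-SVP, M06-2X/6-31G(d)//B3LYP-D3(BJ)/def2-SVP moves the barrier, counted from the separated molecules, by 0.3 kcal/mol: the two values count as about the same; both barriers are in electronic energy in the gas phase.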